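I start with what sits around the atoms that have to react: `CC(=O)[CH:9]=[N+:7]=[N-:1].C[C:2](C)=[N:3]CC#N>>CC(=O)[C@@H:9]1[N:7]=[N:1][N:3](CC#N)[C:2]1(C)C`. In the diazo compound `CC(=O)[CH:9]=[N+:7]=[N-:1]`, C9 carries an acetyl group and one hydrogen, and the chain N7 and N1 runs on from it. In the imine `C[C:2](C)=[N:3]CC#N`, C2 carries two methyl groups, and N3 carries a methylene group with a cyano group on it. Two bonds form, C9-C2 and N1-N3, so the product has a ring of C9, N7, N1, N3 and C2. C9-N7 and C2-N3 each drop to a single bond.

The step drawn here, read from left to right, is a 1,3-dipolar cycloaddition of a diazo compound to an imine.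

At the saddle point the reacting atoms form a ring of five atoms, and the acetyl group is s-trans: its oxygen lies on the side of its bond to C9 away from the double bond C9-N7. That saddle point and the minima on both sides were optimised at B3LYP-D3(BJ)/def2-SVP, and every other level here is a single point on those structures. Two things are open. How high is the barrier to this ring closure, and what is the reaction energy? And how far do those numbers differ from one level to another?

Unless something else is named, an energy here is an electronic energy at B3LYP-D3(BJ)/def2-SVP in the gas phase, and a barrier is counted from the separated molecules. For the climb, the calculation has a barrier in electronic energy above the separated molecules at B3LYP-D3(BJ)/def2-SVP in the gas phase that comes to 18.1 kcal/mol. Between the two ends of the step lies a reaction energy in electronic energy between the separate, relaxed molecules of the two sides at B3LYP-D3(BJ)/def2-SVP in the gas phase that comes to -17.5 kcal/mol.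

First comes a change of basis set alone. The barrier entry here is a barrier in electronic energy above the separated molecules at B3LYP-D3(BJ)/def2-TZVP//B3LYP-D3(BJ)/def2-SVP in the gas phase that comes to 23.4 kcal/mol. For the two ends of the step, the calculation has a reaction energy in electronic energy between the separate, relaxed molecules of the two sides at B3LYP-D3(BJ)/def2-TZVP//B3LYP-D3(BJ)/def2-SVP in the gas phase that comes to -8.8 kcal/mol. In electronic energy in the gas phase, the change from B3LYP-D3(BJ)/def2-SVP to B3LYP-D3(BJ)/def2-TZVP//B3LYP-D3(BJ)/def2-SVP raises the barrier, counted from the separated molecules, by 5.3 kcal/mol.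

Now the other functionals, beginning with PBE0-D3(BJ)/def2-TZVP. Here we read a barrier in electronic energy above the separated molecules at PBE0-D3(BJ)/def2-TZVP//B3LYP-D3(BJ)/def2-SVP in the gas phase that comes to 21.6 kcal/mol. Its partner for the two ends is a reaction energy in electronic energy between the separate, relaxed molecules of the two sides at PBE0-D3(BJ)/def2-TZVP//B3LYP-D3(BJ)/def2-SVP in the gas phase that comes to -18.7 kcal/mol. In electronic energy in the gas phase, the change from B3LYP-D3(BJ)/def2-SVP to PBE0-D3(BJ)/def2-TZVP//B3LYP-D3(BJ)/def2-SVP raises the barrier, counted from the separated molecules, by 3.5 kcal/mol.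

What about ωB97M-V/def2-TZVP? The same saddle point there has a barrier in electronic energy above the separated molecules at ωB97M-V/def2-TZVP//B3LYP-D3(BJ)/def2-SVP in the gas phase that comes to 23.0 kcal/mol. The two ends are separated by a reaction energy in electronic energy between the separate, relaxed molecules of the two sides at ωB97M-V/def2-TZVP//B3LYP-D3(BJ)/def2-SVP in the gas phase that comes to -19.5 kcal/mol. In electronic energy in the gas phase, the change from B3LYP-D3(BJ)/def2-SVP to ωB97M-V/def2-TZVP//B3LYP-D3(BJ)/def2-SVP raises the barrier, counted from the separated molecules, by 4.9 kcal/mol.

The last name comes with two basis sets, taken one after the other. With ωB97X-D/def2-SVP the calculation arrives at a barrier in electronic energy above the separated molecules at ωB97X-D/def2-SVP//B3LYP-D3(BJ)/def2-SVP in the gas phase that comes to 20.8 kcal/mol. The two ends are then separated by a reaction energy in electronic energy between the separate, relaxed molecules of the two sides at ωB97X-D/def2-SVP//B3LYP-D3(BJ)/def2-SVP in the gas phase that comes to -25.2 kcal/mol. In electronic energy in the gas phase, the change from B3LYP-D3(BJ)/def2-SVP to ωB97X-D/def2-SVP//B3LYP-D3(BJ)/def2-SVP raises the barrier, counted from the separated molecules, by 2.7 kcal/mol.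

That leaves ωB97X-D/6-311+G(d,p), with a barrier in electronic energy above the separated molecules at ωB97X-D/6-311+G(d,p)//B3LYP-D3(BJ)/def2-SVP in the gas phase that comes to 23.1 kcal/mol. For the two ends it has a reaction energy in electronic energy between the separate, relaxed molecules of the two sides at ωB97X-D/6-311+G(d,p)//B3LYP-D3(BJ)/def2-SVP in the gas phase that comes to -19.8 kcal/mol. In electronic energy in the gas phase, the change from B3LYP-D3(BJ)/def2-SVP to ωB97X-D/6-311+G(d,p)//B3LYP-D3(BJ)/def2-SVP raises the barrier, counted from the separated molecules, by 5.0 kcal/mol.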